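`O=[c:7]1[o:1][c:9](-c2ccc(Oc3ccccc3)cc2)[n:3][s:4]1`

I start with the ring as drawn. The reactant holds a five-membered ring. C7 carries the carbonyl oxygen and has O1 and S4 as its ring neighbours. C9 carries a phenyl ring, and that phenyl ring bears a phenoxy group at its para position. O1 bridges C7 and C9. N3 stands between C9 and S4. I write the step out: `O=[c:7]1[o:1][c:9](-c2ccc(Oc3ccccc3)cc2)[n:3][s:4]1>>O=[C:7]=[O:1].c1ccc(Oc2ccc([C:9]#[N+:3][S-:4])cc2)cc1`.

The step drawn here, read from left to right, is a loss of carbon dioxide from a 1,3,4-oxathiazol-2-one to a nitrile sulfide.

I read the bonds off both sides. Two bonds must break, C9-O1 and S4-C7. On the right, C9 and N3 are joined by a triple bond. C7-O1 rises to a double bond. The phenoxyphenyl group stays whole and rides along on C9.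

I fix the structures now. The saddle point and the minima on both sides were optimised at B3LYP-D3(BJ)/def2-SVP. Every other level is a single point on those geometries. Three questions stay open. What does each level give for the barrier? What does each give for the reaction energy? By how much does each barrier differ from that of the geometry's own level?

Barriers are counted from the reactant at its lowest located minimum; unless something else is named they are given in electronic energy, in the gas phase, at B3LYP-D3(BJ)/def2-SVP. I start with the barrier itself: the calculation finds a barrier of 33.4 kcal/mol in electronic energy above the reactant at its lowest located minimum at B3LYP-D3(BJ)/def2-SVP in the gas phase. Same functional, another basis set, on the same geometries, and I note a barrier of 33.6 kcal/mol in electronic energy above the reactant at its lowest located minimum at B3LYP-D3(BJ)/6-31G(d)//B3LYP-D3(BJ)/def2-SVP in the gas phase. A third basis set with that functional brings a barrier of 32.5 kcal/mol in electronic energy above the reactant at its lowest located minimum at B3LYP-D3(BJ)/def2-TZVP//B3LYP-D3(BJ)/def2-SVP in the gas phase. Now I change the functional and note a barrier of 39.4 kcal/mol in electronic energy above the reactant at its lowest located minimum at PBE0-D3(BJ)/def2-SVP//B3LYP-D3(BJ)/def2-SVP in the gas phase. One more functional remains, in two basis sets. On the same geometries it comes to a barrier of 37.0 kcal/mol in electronic energy above the reactant at its lowest located minimum at ωB97X-D/6-311+G(d,p)//B3LYP-D3(BJ)/def2-SVP in the gas phase. The other basis set brings a barrier of 39.9 kcal/mol in electronic energy above the reactant at its lowest located minimum at ωB97X-D/def2-TZVP//B3LYP-D3(BJ)/def2-SVP in the gas phase.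

I turn to the two sides of the step. I begin with a reaction energy of 14.8 kcal/mol in electronic energy between the separate, relaxed molecules of the two sides at B3LYP-D3(BJ)/def2-SVP in the gas phase. Then comes a reaction energy of 15.2 kcal/mol in electronic energy between the separate, relaxed molecules of the two sides at B3LYP-D3(BJ)/6-31G(d)//B3LYP-D3(BJ)/def2-SVP in the gas phase, and next a reaction energy of 11.8 kcal/mol in electronic energy between the separate, relaxed molecules of the two sides at B3LYP-D3(BJ)/def2-TZVP//B3LYP-D3(BJ)/def2-SVP in the gas phase. The second functional brings a reaction energy of 21.7 kcal/mol in electronic energy between the separate, relaxed molecules of the two sides at PBE0-D3(BJ)/def2-SVP//B3LYP-D3(BJ)/def2-SVP in the gas phase. The third brings a reaction energy of 14.6 kcal/mol in electronic energy between the separate, relaxed molecules of the two sides at ωB97X-D/6-311+G(d,p)//B3LYP-D3(BJ)/def2-SVP in the gas phase and a reaction energy of 16.9 kcal/mol in electronic energy between the separate, relaxed molecules of the two sides at ωB97X-D/def2-TZVP//B3LYP-D3(BJ)/def2-SVP in the gas phase.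

Back to the barrier, level by level, in the same order. Set against B3LYP-D3(BJ)/def2-SVP, B3LYP-D3(BJ)/6-31G(d)//B3LYP-D3(BJ)/def2-SVP moves the barrier, counted from the reactant at its lowest located minimum, by 0.2 kcal/mol, which counts as about the same, both in electronic energy in the gas phase. Staying with that functional, set against B3LYP-D3(BJ)/def2-SVP, B3LYP-D3(BJ)/def2-TZVP//B3LYP-D3(BJ)/def2-SVP moves the barrier, counted from the reactant at its lowest located minimum, by 0.9 kcal/mol, which counts as about the same, both in electronic energy in the gas phase. For the second functional, set against B3LYP-D3(BJ)/def2-SVP, PBE0-D3(BJ)/def2-SVP//B3LYP-D3(BJ)/def2-SVP raises the barrier, counted from the reactant at its lowest located minimum, by 6.0 kcal/mol, both in electronic energy in the gas phase. For the third, set against B3LYP-D3(BJ)/def2-SVP, ωB97X-D/6-311+G(d,p)//B3LYP-D3(BJ)/def2-SVP raises the barrier, counted from the reactant at its lowest located minimum, by 3.7 kcal/mol, both in electronic energy in the gas phase. Finally, set against B3LYP-D3(BJ)/def2-SVP, ωB97X-D/def2-TZVP//B3LYP-D3(BJ)/def2-SVP raises the barrier, counted from the reactant at its lowest located minimum, by 6.5 kcal/mol, both in electronic energy in the gas phase.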